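`CC[C:1]#[N+:7][N-:5]C.CCO[C:6]#[CH:2]`

The question is how high the barrier of this step stands and what that height depends on. In one molecule an ethyl group sits on C1 and a methyl group on N5, with N7 between them; in the other an ethoxy group sits on C6, and C2 carries one hydrogen. The reaction as drawn is `CC[C:1]#[N+:7][N-:5]C.CCO[C:6]#[CH:2]>>CCO[c:6]1[c:1](CC)[n:7][n:5](C)[cH:2]1`. C1-C6 forms and N5-C2 forms. The new ring of the product has five atoms. The step drawn here, read from left to right, is a 1,3-dipolar cycloaddition of a nitrile imine to an alkyne.

From the structures one would expect the ethoxy group to push electron density onto C2 and leave C6 as the electrophilic end. One would expect C1 to be the electrophilic end of the dipole and N5 the nucleophilic end. The forecaster reasoned that joining C1 to C6 and N5 to C2 would pair like ends with like ends. It thought that a reactive dipole should still hold the barrier down. The forecaster reasoned that trading two pi bonds for two new bonds and an aromatic ring would release a great deal of energy.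

Energies are given in electronic energy at ωB97M-V/def2-TZVP//B3LYP-D3(BJ)/def2-SVP in the gas phase and a barrier is counted from the separated molecules, unless something else is named. The calculation gives a barrier of 7.1 kcal/mol above the separated molecules, in electronic energy at ωB97M-V/def2-TZVP//B3LYP-D3(BJ)/def2-SVP in the gas phase. The blind forecast of 13.0 kcal/mol for the barrier in electronic energy above the separated molecules at ωB97M-V/def2-TZVP//B3LYP-D3(BJ)/def2-SVP in the gas phase proved 5.9 kcal/mol too high.

Now the kind of energy. Zero-point energy brings a barrier of 7.6 kcal/mol above the separated molecules, in electronic energy with zero-point energy at ωB97M-V/def2-TZVP//B3LYP-D3(BJ)/def2-SVP in the gas phase. Enthalpy comes out as a barrier of 7.3 kcal/mol above the separated molecules, in enthalpy at ωB97M-V/def2-TZVP//B3LYP-D3(BJ)/def2-SVP in the gas phase. The harmonic free energy stands at a barrier of 19.1 kcal/mol above the separated molecules, in free energy (harmonic, 1 atm) at ωB97M-V/def2-TZVP//B3LYP-D3(BJ)/def2-SVP in the gas phase. Treating the low modes after Grimme yields a barrier of 20.3 kcal/mol above the separated molecules, in free energy (low modes after Grimme, 1 atm) at ωB97M-V/def2-TZVP//B3LYP-D3(BJ)/def2-SVP in the gas phase.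

The standard state of a free energy names the reference concentration at which each species is counted, and for a dissolved species that reference is a fixed molarity. With that reference the harmonic treatment has a barrier of 17.2 kcal/mol above the separated molecules, in free energy (harmonic, 1 M) at ωB97M-V/def2-TZVP//B3LYP-D3(BJ)/def2-SVP in the gas phase. The low-mode treatment has a barrier of 18.4 kcal/mol above the separated molecules, in free energy (low modes after Grimme, 1 M) at ωB97M-V/def2-TZVP//B3LYP-D3(BJ)/def2-SVP in the gas phase.

The count can also start from the complex that the two molecules form. From that zero the calculation places a barrier of 12.0 kcal/mol above the complex of the two partners, in electronic energy at ωB97M-V/def2-TZVP//B3LYP-D3(BJ)/def2-SVP in the gas phase. The harmonic free energy from the same zero is a barrier of 14.3 kcal/mol above the complex of the two partners, in free energy (harmonic, 1 M) at ωB97M-V/def2-TZVP//B3LYP-D3(BJ)/def2-SVP in the gas phase. The distance between the two zeros can also be read at the level of the geometries. Counted from the complex of the two partners the barrier in electronic energy at B3LYP-D3(BJ)/def2-SVP in the gas phase is 6.6 kcal/mol higher than counted from the separated molecules. Keep basis-set superposition in mind: with a double-zeta basis, partners that sit close use each other's basis functions, so the complex and the saddle point both come out a few kcal/mol too low relative to the separated molecules.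

It remains to see where the step leads. The path has a reaction energy that comes to -110.3 kcal/mol between the minima at the two ends of the path, in electronic energy at ωB97M-V/def2-TZVP//B3LYP-D3(BJ)/def2-SVP in the gas phase. The geometry level has a reaction energy that comes to -107.3 kcal/mol between the minima at the two ends of the path, in electronic energy at B3LYP-D3(BJ)/def2-SVP in the gas phase. The step has a reaction energy that comes to -115.5 kcal/mol between the separate, relaxed molecules of the two sides, in electronic energy at ωB97M-V/def2-TZVP//B3LYP-D3(BJ)/def2-SVP in the gas phase. The blind forecast of -80.0 kcal/mol for the reaction energy in electronic energy between the separate, relaxed molecules of the two sides at ωB97M-V/def2-TZVP//B3LYP-D3(BJ)/def2-SVP in the gas phase proved 35.5 kcal/mol too high.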